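Five atoms form the ring at the saddle point of `N[C-:9](N)[NH+:7]=[CH2:5].C[CH2:6]C>>C[CH:6](C)[CH2:5][NH:7][CH:9](N)N`: C9, H6, C6, C5 and N7. Read the left-hand structures with care. C9 carries two amino groups and a formal negative charge, N7 carries a formal positive charge, and N7 is double-bonded to the methylene carbon C5. The other molecule is propane, and H6 is bonded to its central carbon C6. Comparing the two sides of the arrow, C9-H6 forms, C6-C5 forms, C6-H6 breaks, and C5-N7 drops to a single bond.

The saddle point and the minima on both sides were optimised at B3LYP-D3(BJ)/def2-SVP in gas phase; every other level here is a single point on those structures. What has to be known before anyone quotes a barrier for this step? How high is it at the level of the structures? What do other levels give on the same structures? What part does the dispersion term play?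

What follows is electronic energy at B3LYP-D3(BJ)/def2-SVP in the gas phase wherever nothing else is named, with each barrier counted from the separated molecules. For the height of the saddle point itself, the calculation finds a barrier of 32.9 kcal/mol in electronic energy above the separated molecules at B3LYP-D3(BJ)/def2-SVP in the gas phase. That number belongs to one level. The next level to ask keeps the same basis set and leaves out the dispersion term. Its single point comes to a barrier of 39.9 kcal/mol in electronic energy above the separated molecules at B3LYP/def2-SVP//B3LYP-D3(BJ)/def2-SVP in the gas phase. What does the dispersion term contribute on its own? At B3LYP-D3(BJ)/def2-SVP, in electronic energy, the D3(BJ) dispersion term lowers the barrier, counted from the separated molecules, by 7.0 kcal/mol.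

A further check changes the functional and the basis set in one move, again as a single point on the same structures. What height does it assign to the saddle point? This single point delivers a barrier of 36.6 kcal/mol in electronic energy above the separated molecules at ωB97M-V/def2-TZVP//B3LYP-D3(BJ)/def2-SVP in the gas phase. How far is that from the number at the level of the geometry? In electronic energy in the gas phase, the change from B3LYP-D3(BJ)/def2-SVP to ωB97M-V/def2-TZVP//B3LYP-D3(BJ)/def2-SVP raises the barrier, counted from the separated molecules, by 3.6 kcal/mol.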